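`CC(=O)N(C)[C@H:3](C)[CH2:7][O:5][C:6](C)=[O:9]`

H3-O9 has to be made, while H3-C3 and C7-O5 have to be broken, in `CC(=O)N(C)[C@H:3](C)[CH2:7][O:5][C:6](C)=[O:9]>>C[C:6]([OH:9])=[O:5].CC(=O)N(C)[C:3](C)=[CH2:7]`. As drawn, from left to right, this step is an ester pyrolysis (syn elimination of an acid from a carboxylic or carbonic ester).

What is the molecule on the left? It is `C[C:6](=[O:9])[O:5][CH2:7][C@@H:3](C)N(C)C(C)=O`, an acetate ester. Its ester oxygen O5 joins the methylene carbon C7 to the carbonyl carbon C6, which carries a methyl group and the carbonyl oxygen O9.

What stands at the other reacting carbon? C7 is bonded to C3, the stereocentre of the molecule. Besides C7, C3 carries H3, a methyl group and an amide nitrogen, and this nitrogen bears a methyl group and an acetyl group.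

Which molecule takes up H3? It is acetic acid, `C[C:6](=[O:5])[OH:9]`, with O9 as its hydroxyl oxygen and O5 as its carbonyl oxygen. O5-C6 rises to a double bond. C6-O9 drops to a single bond.

And the other molecule on the right? It is `[CH2:7]=[C:3](C)N(C)C(C)=O`, an enamide. C3-C7 rises to a double bond. C7 is a terminal methylene end, and C3 is an alkene carbon with no hydrogen on it.

By reaction energy is meant the difference between the separate, relaxed molecules of the two sides; the comparison is of electronic energies in the gas phase; one set of geometries, optimised at B3LYP-D3(BJ)/def2-SVP, serves both levels. This step's reaction energy reads 13.9 kcal/mol at B3LYP/def2-SVP and 20.9 kcal/mol at B3LYP-D3(BJ)/def2-SVP, a shift of +7.0 kcal/mol. For this class (220 counted steps), the median shift is +4.8 kcal/mol and eight of ten fall between +3.9 kcal/mol and +6.5 kcal/mol; this step, one of those counted, lies over that span. On a further step of the class, add 4.8 kcal/mol to the value at B3LYP/def2-SVP, and the result estimates that step's reaction energy at B3LYP-D3(BJ)/def2-SVP, with a margin of 1.7 kcal/mol, as far as that span reaches from the median; the margin tells how well the one level can stand in for the other in this class, not how accurate either is. Applied to this step, the rule turns 13.9 kcal/mol into 18.7 kcal/mol (plus 4.8 kcal/mol); the calculation at B3LYP-D3(BJ)/def2-SVP has 20.9 kcal/mol, a gap of 2.2 kcal/mol, outside the margin.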